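In `[H]/N=[CH:5]/[C:8](C)=[CH:2]/C>>C[CH2:2][C:8](C)=[C:5]=N`, C2-H5 forms and C5-H5 breaks. In this step, as in every member of its class, a carbon-hydrogen bond forms, a carbon-hydrogen bond breaks, a carbon-carbon single bond becomes a double bond and a carbon-carbon double bond becomes a single bond; the members are steps that start from one molecule, all from a public data set and recomputed here. Membership goes by the changing bonds and by which of them share an atom, not by what else the molecule bears; the largest member has 8 non-hydrogen atoms. The reactant `[H]/N=[CH:5]/[C:8](C)=[CH:2]/C` is an open-chain imine with a carbon-carbon double bond next to its carbon-nitrogen double bond, and its nitrogen carries one hydrogen. C5 is the imine carbon: it bears H5, is double-bonded to the nitrogen and is single-bonded to C8. C8 carries a methyl group and is double-bonded to C2, and C2 bears one hydrogen and a second methyl group. H5 passes from C5 to C2, two carbons that are both bonded to C8 and not to each other. C8-C5 rises to a double bond and C8-C2 drops to a single bond. The product `C[CH2:2][C:8](C)=[C:5]=N` is a ketenimine: C5 stands between two double bonds, to C8 and to the nitrogen, and bears no hydrogen, while C2 is a methylene carbon carrying the former H5 and one other hydrogen beside its methyl group. Electronic energies in the gas phase, barriers from the minimum at the reactant end of the path; both levels on geometries from B3LYP-D3(BJ)/def2-SVP. This step's barrier is 75.0 kcal/mol at B3LYP-D3(BJ)/def2-SVP and 78.1 kcal/mol at ωB97M-V/def2-TZVP: it moves by +3.1 kcal/mol. Over 194 steps of the class, computed alike, that change has a median of +2.6 kcal/mol; its middle eight tenths run from +1.6 kcal/mol to +4.5 kcal/mol: this step lies inside that span. Take the barrier at B3LYP-D3(BJ)/def2-SVP of a next step computed alike and add the median of its class; the barrier at ωB97M-V/def2-TZVP should lie within 1.9 kcal/mol of that: eight of ten or more of the counted steps lay inside. Taken as it is, this step's barrier at B3LYP-D3(BJ)/def2-SVP misses the one at ωB97M-V/def2-TZVP by 3.1 kcal/mol; once the median is added the distance is 0.5 kcal/mol (the sum: 77.6 kcal/mol): within the allowance. This step is itself among the 194 steps counted.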